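How high is the barrier in this molecule? We turn to the drawing: `C1CC1CNC(c1cc(NCc2cc(F)c(cc2)OC)c[cH:6][c:1]1[N:9]1[CH2:5][CH2:7][CH:4]([CH2:3][CH2:2]1)[F:8])=O`. No bond forms or breaks: this is a piperidine ring moving out of its chair. The saturated ring holds N9 and the carbons C2, C3, C4, C7 and C5, and the moving part runs C5-C7-C4-C3-C2-N9. The energies and coordinates were produced by a neural network potential, OrbMol v2. The aromatic carbon C1 holds N9, with C6 on one side and the carbon bearing the cyclopropylmethyl amide on the other, while the methoxy-fluorobenzyl amine arm sits opposite C1 on that aromatic ring. In the chair, F8 on C4 is equatorial.

The forecaster reasoned from the ordinary cost of taking a saturated ring out of its chair, with several ring torsions forced past eclipsing on the way up and some torsional strain and flagpole contacts left in the twist-boat beyond. N9 in place of a ring carbon seemed to ease the torsions around that atom, as it carries fewer substituents and has shorter bonds. Against that, the forecaster judged N9 partly flattened by conjugation with the aromatic ring, a link weakened as the ortho amide twisted the aryl group. The amide hydrogen seemed able to reach the lone pair on N9 and resist distortion there, and together these effects looked likely to add a little to the barrier and the end energy, offsetting the easing. F8 seemed to cost little, being small and starting equatorial, and any polar gain from a better orientation of the carbon-fluorine bond looked minor in either direction. The methoxy-fluorobenzyl arm and the cyclopropyl group were taken for spectators. The forecaster therefore settled on the ordinary cost of a chair going over to a twist-boat, for both the barrier and the end energy.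

Now we read the calculation. Energies are gas-phase electronic energy, measured from the first minimum, except where stated. The path crosses a saddle point 8.1 kcal/mol above the start in electronic energy and carries a barrier of 8.4 kcal/mol in free energy at 298 K, low modes after Grimme. The barrier belongs to a single starting conformer. For the barrier in electronic energy the guess came to 10.2 kcal/mol, 2.1 kcal/mol too high. The potential was trained to match ωB97M-V in def2-TZVPD. A chair stands at the start and a boat-like form at the end. The ring's puckering amplitude goes from 0.55 Å in the chair to 0.55 Å at the top and to 0.71 Å in the boat-like form. The departure from flat about C1-N9 measures about 75° at the top. The second minimum sits 5.0 kcal/mol above the first in electronic energy, and the free energy of the step at 298 K comes to 4.7 kcal/mol. From there the ring faces a return barrier of 3.1 kcal/mol in electronic energy. The guess for end minus start in electronic energy, 5.2 kcal/mol, lay 0.2 kcal/mol too high. Other ways out of this chair, and the other chair, were not computed.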